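The bonds to be made and broken are read from the drawn reaction, `CO[C:6](=O)[C@:2]1(C)[CH:4]=[CH:5][CH:1]=[C:7]1Br>>CO[C:6](=O)[C@:7]1(Br)[C:2](C)=[CH:4][CH:5]=[CH:1]1`: C6-C7 is made and C6-C2 is broken. The step drawn here, read from left to right, is a [1,5]-sigmatropic shift of an acyl group around a cyclopentadiene ring.

The reactant has a carbocycle of five atoms, which run C2, C4, C5, C1, C7 around the ring. C2 is the one saturated ring carbon. It is a quaternary centre, joined to C4 and C7 in the ring and carrying a methyl group and a methyl ester group. The ester is attached through its carbonyl carbon, C6. C5-C4 and C7-C1 are drawn as double bonds, and C2-C4 and C1-C5 as single bonds. C7 is the ring neighbour of C2 and carries a bromine atom, while C1, C4 and C5 each carry one hydrogen. C2 and C7 stay joined by a single bond in both structures, so the ester group passes between adjacent ring carbons. C6 keeps its carbonyl oxygen and its methoxy group, the methyl group stays on C2, and the bromine stays on C7.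

C6-C2 breaks and C6-C7 forms. In the same step, C2-C4 rises to a double bond and C1-C5 rises to a double bond, whereas C5-C4 drops to a single bond and C7-C1 drops to a single bond. The product, `CO[C:6](=O)[C@@:7]1(Br)[CH:1]=[CH:5][CH:4]=[C:2]1C`, has its saturated ring carbon at C7, which now bears both the bromine atom and the ester group, and C2 is a doubly bonded ring carbon bearing the methyl group. C2 in the reactant and C7 in the product are each drawn with a defined configuration.

The geometries come from B3LYP-D3(BJ)/def2-SVP; the barriers, electronic energies in the gas phase, count from the reactant at its lowest located minimum. From B3LYP-D3(BJ)/def2-SVP to ωB97M-V/def2-TZVP this step's barrier goes from 33.2 kcal/mol to 35.8 kcal/mol: by +2.6 kcal/mol. Among the 136 steps of its class computed alike the median move is +2.2 kcal/mol; between 0.0 kcal/mol and +3.3 kcal/mol lie eight of ten: this step lies inside that span. For a next step of this class computed alike: add the class's median to the barrier at B3LYP-D3(BJ)/def2-SVP and allow for 2.2 kcal/mol: in eight of ten or more of these steps the sum lay that near the barrier at ωB97M-V/def2-TZVP. This step's own sum, 35.4 kcal/mol, misses its barrier at ωB97M-V/def2-TZVP by 0.4 kcal/mol: within the allowance; taken as it is, the barrier at B3LYP-D3(BJ)/def2-SVP misses that at ωB97M-V/def2-TZVP by 2.6 kcal/mol; this step is one of the 136 steps counted.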